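`C[C:6](=[O:5])[O:1][C@@H:8](c1ccoc1)[CH3:9]>>C[C:6]([OH:5])=[O:1].c1cc([CH:8]=[CH2:9])co1`

`COC(=O)c1ccc([C@H:8]([CH3:9])[O:1][C:6](C)=[O:5])cc1>>COC(=O)c1ccc([CH:8]=[CH2:9])cc1.C[C:6](=[O:1])[OH:5]`

Taken from left to right as drawn, each of the two reactions is an ester pyrolysis (syn elimination of an acid from a carboxylic or carbonic ester).

In the 3-furyl member and the 4-(methoxycarbonyl)phenyl member alike, the left-hand side is a single molecule, an acetate ester. O1 links C8 to the acetyl carbon C6, C6 carries O5 as its carbonyl oxygen, and C8 carries the methyl carbon C9, which holds H9. The right-hand side of each is two separate molecules: acetic acid, which holds C6, O1, O5 and H9, and an alkene, which holds C8 and C9. One bond on the right-hand side is new: H9-O5 forms. Two bonds are gone: H9-C9 and C8-O1 break. C9-C8 rises to a double bond, O1-C6 rises to a double bond, and C6-O5 drops to a single bond.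

The one group that differs between the members sits on C8. In the 3-furyl member it is a five-membered ring with one oxygen atom, joined to C8 through a ring carbon that has no bond to that oxygen. In the 4-(methoxycarbonyl)phenyl member it is a six-membered carbon ring, joined to C8 at one ring carbon and carrying the methoxycarbonyl group on the ring carbon across from it, further off from C8. On the left-hand side the group stands directly on C8, the atom that holds O1. On the right-hand side it stands directly on C8 too, at one end of the C9-C8 double bond.

Either member's reaction energy is a difference between the separate, relaxed molecules of the two sides: right-hand side less left-hand side; reactants and products keep their gas-phase structures, and the solvent model is applied to these in a single-point calculation; neither the kind of energy nor the level changes: each number is an electronic reaction energy at B3LYP-D3(BJ)/def2-SVP; lower means further towards the negative; at 1.0 kcal/mol or less apart, two reaction energies are too close to call.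

The 3-furyl member has a reaction energy of 18.8 kcal/mol in the gas phase, the 4-(methoxycarbonyl)phenyl member one of 19.0 kcal/mol; with a difference of 0.2 kcal/mol no lower member is named.

In a conductor-like polarizable continuum model of acetonitrile the reaction energy of the 3-furyl member is 15.2 kcal/mol and that of the 4-(methoxycarbonyl)phenyl member 16.3 kcal/mol; the 3-furyl member's reaction energy is the lower of the two, by 1.1 kcal/mol.

Subtracting the 3-furyl member's reaction energy from the 4-(methoxycarbonyl)phenyl member's gives the energy of a formal exchange: the 4-(methoxycarbonyl)phenyl member's reaction forwards, the 3-furyl member's backwards.

On going from the gas phase to the conductor-like model of acetonitrile the reaction energy of the 3-furyl member shifts by -3.6 kcal/mol, the one of the 4-(methoxycarbonyl)phenyl member by -2.7 kcal/mol; with its sign, the difference is +0.2 kcal/mol before and +1.1 kcal/mol after the change, 0.9 kcal/mol apart.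

The count for this class covers 156 pairs built from 168 reactions: this change of medium shifts a reaction energy by 2.9 kcal/mol and the difference within a pair by 0.3 kcal/mol, median sizes; in eight pairs out of ten the difference changes by at most 0.6 kcal/mol; a lower member is named in the gas phase in 87 pairs; in the conductor-like model of acetonitrile that member stays lower in 75, gives way in none, and the call is too close in 12; the pairs counted for the class include this pair.

Given a further pair from this class, estimate the difference in the conductor-like model of acetonitrile by the one in the gas phase; eight times out of ten the two lie within 0.6 kcal/mol; of the 87 ranked pairs the ranking survives in 75; for a single reaction energy the median shift is 2.9 kcal/mol: at least twice a difference's 0.3 kcal/mol; the 0.6 kcal/mol reflects how the differences scatter, not how accurate the continuum model is.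

This pair's own difference changes by 0.9 kcal/mol between the two settings, outside the rule's 0.6 kcal/mol; in the gas phase no lower member can be named, while in the conductor-like model of acetonitrile the 3-furyl member lies lower.

How often such an estimate holds was counted on some computed cases of the class; for further cases it may hold less often.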